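Look first at what sits on the reacting atoms in `CC(C)Oc1cccc([C:10]2=[CH:4][C:9](=[O:5])[C:1](=[O:3])[O:6]2)c1>>CC(C)Oc1cccc([C:10]([CH:4]=[C:9]=[O:5])=[O:6])c1.[C-:1]#[O+:3]`. The step drawn here, read from left to right, is a loss of carbon monoxide from a furan-2,3-dione to an alpha-oxoketene. What do you have in the reactant, `CC(C)Oc1cccc([C:10]2=[CH:4][C:9](=[O:5])[C:1](=[O:3])[O:6]2)c1`? You have a ring of five members, four carbons and one oxygen. Walk round it and you meet O6, then C1, C9, C4 and C10, and so back to O6. C1 and C9 are neighbours, and each carries a carbonyl oxygen: O3 on C1, O5 on C9. C1 is also bonded to the ring oxygen O6, so its carbonyl belongs to a cyclic ester. C9 is bonded to C1 and C4, so its carbonyl is a ketone. C4 carries one hydrogen, and a double bond joins it to C10. And C10? It holds O6 and the aryl group, a benzene ring with an isopropoxy group meta to C10. You will find that ring and its isopropoxy group drawn alike on both sides of the arrow.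

Which bonds must break? Two, and both are on C1: O6-C1 breaks and C1-C9 breaks. C1 departs with O3 as `[C-:1]#[O+:3]`. C1-O3 is a double bond in the reactant and is drawn as a triple bond in this small product, with a formal negative charge on C1 and a formal positive charge on O3. In the remaining atoms, O6-C10 rises to a double bond, C9-C4 rises to a double bond, and C4-C10 drops to a single bond. What is new in `CC(C)Oc1cccc([C:10](=[O:6])[CH:4]=[C:9]=[O:5])c1`? You now have an open chain, with a ketone at C10 whose oxygen is O6, and a ketene unit at C9, which is doubly bonded to both C4 and O5.

Counted from the reactant at its lowest located minimum: electronic energies, gas phase, geometries from B3LYP-D3(BJ)/def2-SVP throughout. The barrier of this step: 29.5 kcal/mol at B3LYP-D3(BJ)/def2-SVP; 26.5 kcal/mol at B3LYP-D3(BJ)/def2-TZVP; the move, -3.0 kcal/mol. That move has a median of -3.4 kcal/mol in its class (219 steps computed alike) and runs from -4.3 kcal/mol to -2.9 kcal/mol in eight of ten: this step lies inside that span. The barrier at B3LYP-D3(BJ)/def2-SVP with the class's median added came within 0.9 kcal/mol of the barrier at B3LYP-D3(BJ)/def2-TZVP in eight of ten or more of these steps: allow for as much on a next step of the class. On this step itself 29.5 kcal/mol with the median added gives 26.1 kcal/mol, 0.4 kcal/mol from the 26.5 kcal/mol at B3LYP-D3(BJ)/def2-TZVP: within that allowance.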